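Which bonds change when this diazo compound meets cyclopropene, and what does the calculation say of the step?

Start with the groups at the reacting atoms, as the drawing has them: `C=C[C:2](C(=O)OC)=[N+:3]=[N-:8].C1[CH:5]=[CH:9]1>>C=C[C@:2]1(C(=O)OC)[N:3]=[N:8][C@@H:9]2C[C@H:5]12`. The step drawn here, read from left to right, is a 1,3-dipolar cycloaddition of a diazo compound to an alkene.

On the left stand two molecules. C2 of the diazo compound carries a vinyl group and a methyl ester group, and a double bond joins it to N3. N3 bears a formal positive charge, and the end nitrogen N8 bears a formal negative one. The partner is cyclopropene: C5 and C9 are the two ring carbons of its double bond, each with one hydrogen, and a methylene group closes the three-membered ring.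

On the right stands one molecule, a bicycle. Two new bonds are there, C2-C5 and N8-C9. C2-N3 drops to a single bond, and C5-C9 drops to a single bond as well. No bond breaks as drawn. The formal charges on N3 and N8 are gone. The five-membered ring runs through C2, N3, N8, C9 and C5, and it shares C5-C9 with the three-membered ring. C2, C5 and C9 are each drawn with a defined configuration.

The comparison is of electronic energies in the gas phase; by reaction energy is meant the difference between the separate, relaxed molecules of the two sides; one set of geometries, optimised at B3LYP-D3(BJ)/def2-SVP, serves both levels. For this step the calculation gives a reaction energy of -46.5 kcal/mol at B3LYP-D3(BJ)/def2-SVP and of -53.9 kcal/mol at ωB97M-V/def2-TZVP: a shift of -7.4 kcal/mol. Over 719 counted steps of this class, shifts run from -7.4 kcal/mol to -4.4 kcal/mol in eight cases of ten, with a median of -5.9 kcal/mol; among those counted, this step lies at the lower end of that span. For a further step of this class, take 5.9 kcal/mol off its reaction energy at B3LYP-D3(BJ)/def2-SVP to estimate the one at ωB97M-V/def2-TZVP; the margin is 1.5 kcal/mol, that span's farthest reach from its median; the margin is on the shift between the two levels alone, not on how accurate either level is. This step by the rule: -46.5 kcal/mol less 5.9 kcal/mol comes to -52.4 kcal/mol, against -53.9 kcal/mol at ωB97M-V/def2-TZVP, 1.5 kcal/mol away, inside the margin.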